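In `C[C:8]([CH3:7])=[CH:4][N-:5][N+:10]#[C:9]c1ccccc1Cl>>C[C:8](=[CH2:7])/[CH:4]=[N:5]\[N:10]=[CH:9]\c1ccccc1Cl`, the nitrile carbon C9 carries an ortho-chlorinated phenyl ring as its one substituent, and the far vinyl carbon C8 carries two methyl groups, one of them C7, which holds the migrating hydrogen H7. As drawn, from left to right, this step is a [1,6] shift of hydrogen from a methyl group, cis to the dipole on the far carbon of the vinyl group, to the nitrile carbon of an N-vinyl nitrile imine, giving an azine. This shift is one of two rival steps of this nitrile imine, and this calculation does not show it to beat the other, ring closure to a 4H-pyrazole. In the reactant, C8 is joined by a double bond to C4, which bears one hydrogen. C4 is joined to N5, which bears the formal negative charge, and N5 to N10, which bears the formal positive charge and is triply bonded to C9. The old and new carbons of H7 stand at the two ends of the chain C7, C8, C4, N5, N10, C9. H7-C7 breaks and H7-C9 forms. C7-C8 rises to a double bond, C8-C4 drops to a single bond, C4-N5 rises to a double bond, and N10-C9 drops to a double bond. The product, `[CH2:7]=[C:8](C)/[CH:4]=[N:5]\[N:10]=[CH:9]\c1ccccc1Cl`, is an azine with both formal charges gone, C7 is a methylene end on C8, and C9 bears the former H7 beside the aryl ring. On geometries from B3LYP-D3(BJ)/def2-SVP throughout: electronic energies in the gas phase, with barriers from the reactant at its lowest located minimum. 25.2 kcal/mol at B3LYP-D3(BJ)/def2-SVP, 26.2 kcal/mol at B3LYP-D3(BJ)/def2-TZVP: this step's barrier moves by +1.0 kcal/mol between the two. In its class the 99 steps computed alike have a median move of +0.5 kcal/mol; between +0.3 kcal/mol and +1.0 kcal/mol fall eight of ten moves: this step lies at the upper edge of that span. A small median move, +0.5 kcal/mol: the allowance is what to mind; for a next step computed alike expect the barrier at B3LYP-D3(BJ)/def2-TZVP within 0.5 kcal/mol of its barrier at B3LYP-D3(BJ)/def2-SVP plus the class's median: among the steps counted the allowance covered eight of ten or more. If nothing is added, this step's barrier at B3LYP-D3(BJ)/def2-SVP is 1.0 kcal/mol off the one at B3LYP-D3(BJ)/def2-TZVP; the sum with the median is 25.7 kcal/mol, 0.5 kcal/mol the distance left: within the allowance. The 99 steps counted do not include this step.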